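`[H]/N=[C:4](\[OH:3])[C:7](C)(C)[C:2](N)=O`

The carbon C7 bears two methyl groups and stands between two further carbons: C4, which carries the hydroxyl oxygen O3 and a double bond to a nitrogen, and C2, the carbonyl carbon of a primary amide group, in the reaction `[H]/N=[C:4](\[OH:3])[C:7](C)(C)[C:2](N)=O>>C[C:7](C)=[C:4]=N.N[C:2](=O)[OH:3]`. A class here gathers steps in which the same bonds change; in this step a carbon-oxygen bond forms, a carbon-carbon bond breaks, a carbon-oxygen bond breaks and a carbon-carbon single bond becomes a double bond; its fellow members are steps that start from one molecule, from two public data sets, recomputed here. The sorting looks at the changing bonds and at which of them share an atom, at nothing beyond in the molecule; the members hold up to 10 non-hydrogen atoms. The reactant is one open-chain molecule. C7 carries no hydrogen, and its four bonds go to the two methyl groups, C2 and C4. O3 is bonded to C4 and to its hydrogen, and the path from O3 to C2 runs through C4 and C7. C2 bears a carbonyl oxygen and an amino group, and the nitrogen on C4 bears one hydrogen. In the step, C2-O3 forms between the hydroxyl oxygen and the carbonyl carbon, C4-O3 breaks, C7-C2 breaks and C7-C4 rises to a double bond. At the saddle point the reacting atoms C2, O3, C4 and C7 form a ring of four atoms. The step gives two molecules: one in which C4 bears double bonds to both C7 and its nitrogen, and carbamic acid, in which C2 bears O3 as a new hydroxyl group. Both barriers are electronic energies in the gas phase, counted from the minimum at the reactant end of the path, on geometries from B3LYP-D3(BJ)/def2-SVP. From M06-2X/def2-TZVP to ωB97M-V/def2-TZVP this step's barrier goes from 83.2 kcal/mol to 81.9 kcal/mol: by -1.3 kcal/mol. That move has a median of -2.2 kcal/mol in its class (343 steps computed alike) and runs from -3.1 kcal/mol to -0.5 kcal/mol in eight of ten: this step lies inside that span. The barrier at ωB97M-V/def2-TZVP of a next step computed alike is estimated by its barrier at M06-2X/def2-TZVP with the class's median added, give or take 1.7 kcal/mol: of the steps counted, eight of ten or more bear that out. With nothing added this step's barrier at M06-2X/def2-TZVP lies 1.3 kcal/mol from the one at ωB97M-V/def2-TZVP; the class's median brings it to 81.0 kcal/mol, which is 0.9 kcal/mol off: within the allowance. This step is itself among the 343 steps counted.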